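`[CH2:1]1[C@H:3]([N:4]([CH2:2][CH2:7][CH2:9]1)[C:6](N/N=C(\c1ncccc1)C)=[S:8])[CH2:5]C`

A pyridine ring and a piperidine ring sit at opposite ends of this molecule, and they share no atom. A chain links them. It leaves the pyridine at the carbon beside the ring nitrogen and runs through a carbon carrying a methyl group, then a double bond to a nitrogen, then a second nitrogen carrying hydrogen. It reaches C6, which holds S8 by a double bond and is bonded to N4, the piperidine nitrogen.

`[CH2:1]1[C@H:3]([N:4]([CH2:2][CH2:7][CH2:9]1)[C:6](N/N=C(\c1ncccc1)C)=[S:8])[CH2:5]C`

No bond forms or breaks: this is a piperidine ring leaving its chair. The atoms in motion are C3-C1-C9-C7-C2-N4, the whole of that ring, with the bond from N4 to C3 closing it. The pyridine and the chain lie outside this set. Of the ring carbons, C1, C9, C7 and C2 each carry only hydrogens. C3 is the stereocentre, bonded to N4, and it carries one hydrogen and an ethyl group attached through C5. N4 carries C6, which puts the sulfur-bearing carbon on the atom between C3 and C2. The ethyl group and the group on N4 therefore sit on neighbouring ring atoms.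

The drawing leaves several things open. Which way does the ethyl group on C3 point at the start? What shape does the ring reach? How deep is the pucker along the way? Does N4 stay pyramidal, or does it open out? How far does the arrangement about N4-C6 leave the flat? What does the step cost in each direction, and where does it finish against the start?

Both geometries and energies stem from OrbMol v2, a neural network potential. Here is what it gives, taking these questions in turn. C5 on C3 is axial in the starting chair. The path starts from this chair, which need not be the lower one. The ring sets out as a chair and ends as a boat-like form. The ring's puckering amplitude is 0.56 Å in the chair, 0.61 Å in the transition state and 0.75 Å in the boat-like form. The potential approximates ωB97M-V in def2-TZVPD. The total of the bond angles around N4 goes from about 355° in the chair to 360° at the saddle point and to about 360° in the boat-like form. The departure from flat about N4-C6 is about 15° at the saddle.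

Gas-phase electronic energy is meant, counted from the first minimum. Walking out of the chair, the ring meets a barrier of 9.9 kcal/mol. The path began from a single initial conformer. Counted from the start, the final form is 4.6 kcal/mol higher. The boat-like form sits behind a barrier of 5.3 kcal/mol for the way back. The step ends short of the opposite chair, which was not computed.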